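A: Start with `NC(=O)CC(N)=O`, labelled `N[C:9](=[O:6])[CH2:7][C:1](N)=O`. A methylene carbon, C7, sits between two primary amide groups. One amide carbon is C9, which carries the oxygen O6 and an amino group. The other is C1, with its own amino group and its own carbonyl oxygen.

B: And the product?

A: `N[C:9]([O:6][C:1](N)=O)=[CH2:7]`. The carbamoyl carbon has moved from the methylene carbon to the oxygen. C1-O6 forms. C7-C1 breaks. As drawn, C7-C9 rises to a double bond and C9-O6 drops to a single bond.

B: So C9, O6, C1 and C7 are the reacting atoms, and at the transition state they form a ring of four atoms. What would one expect from the drawing alone?

A: The forecaster reasoned that a thermal shift through four centres should cost a great deal of energy. It reasoned that the amino group on C9 pushes electron density onto O6, so the oxygen should attack as a nucleophile. The forecaster thought the amino group on C1 would weaken that carbon as an electrophile. It still expected C1 to accept the oxygen in a tetrahedral-like arrangement, so that the new bond to oxygen would change before the bond to the methylene carbon.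

B: And the place of the saddle point?

A: The forecaster judged that the product should lie above the reactant, so the transition state would be late. It expected no intermediate, only a single stage through one saddle.

B: Then follow the path. Conventions please.

A: For what comes next, energies are given in electronic energy at B3LYP-D3(BJ)/def2-SVP in the gas phase, unless something else is named, and a barrier is counted from the minimum at the reactant end of the path. Also, bond orders are Wiberg bond orders in the IAO basis.

B: Where do the oxygen and the two carbons around C1 stand on the way up?

A: Look at the two bonds to C1: 24% into the stretch of the path in which the bonds change, the electronic energy at B3LYP-D3(BJ)/def2-SVP in the gas phase stands at 49.4 kcal/mol above the minimum at the reactant end of the path; C1-O6 is 1.98 Å long (bond order 0.18), C7-C1 is 1.87 Å long (0.73).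

B: How high is the top?

A: The climb comes out as a barrier of 68.0 kcal/mol in electronic energy above the minimum at the reactant end of the path at B3LYP-D3(BJ)/def2-SVP in the gas phase. On the same geometries a second treatment finds a barrier of 68.4 kcal/mol in electronic energy above the minimum at the reactant end of the path at ωB97M-V/def2-TZVP//B3LYP-D3(BJ)/def2-SVP in the gas phase.

B: Set that against the estimate.

A: The blind forecast of 54.0 kcal/mol for the barrier in electronic energy above the minimum at the reactant end of the path at B3LYP-D3(BJ)/def2-SVP in the gas phase lies 14.0 kcal/mol under the calculated value.

B: Where along the stretch does that top lie?

A: By position, the transition state comes at 49% of the stretch of the path in which the bonds change. As to its character, the blind forecast that the transition state would be late does not hold: judged by how far the bond changes have come, the transition state is central.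

B: Which of the two bonds to C1 moves when?

A: In the calculation, C7-C1 reaches half of its change at 43% of the stretch of the path in which the bonds change, and C1-O6 reaches half of its change at 51% of that stretch. Concerning the sequence, the blind forecast that C1-O6 would change before C7-C1 along the path is one that the numbers lean against: they put C7-C1 ahead, though not by enough on every measure for a firm call.

B: Is there any pause on the way?

A: On the shape of the path: the forecast that the path would run in one stage holds: along the path the bonds change in one stage.

B: Finish at the product end. What do the same two contacts of C1 look like there?

A: At the close of the stretch the carbamoyl carbon is on oxygen: 99% into the stretch of the path in which the bonds change, the electronic energy at B3LYP-D3(BJ)/def2-SVP in the gas phase stands at 33.7 kcal/mol above the minimum at the reactant end of the path; C1-O6 is 1.40 Å long (bond order 0.90), C7-C1 is 2.63 Å long (0.01).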